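`C[C:8](=O)[CH2:4][CH2:5][OH:2]`

The bonds to make and break among C8, C4, C5 and O2 are read off this drawing: `C[C:8](=O)[CH2:4][CH2:5][OH:2]>>C[C:8](=O)[OH:2].[CH2:5]=[CH2:4]`. A carbon-oxygen bond forms, a carbon-carbon bond breaks, a carbon-oxygen bond breaks and a carbon-carbon single bond becomes a double bond: this pattern the step shares with the other members of its class, steps that start from one molecule, all from two public data sets, all recomputed at one level. In the steps of one class the same bonds change and the same ones share an atom; the members have at most 10 non-hydrogen atoms. The starting molecule is a hydroxy ketone, a single open chain. C8 is the carbonyl carbon, and it carries a methyl group, its carbonyl oxygen and C4. C4 is a methylene carbon joined to C5, another methylene carbon. C5 carries the hydroxyl oxygen O2, which bears one hydrogen. In this chain O2 and C8 are not bonded: C5 and C4 stand between them. C8-O2 forms and C5-O2 breaks, and the hydroxyl oxygen changes its carbon partner from C5 to C8. C8-C4 breaks, and that cuts the chain in two. C4-C5 rises to a double bond. One molecule gives two. What is new in the first product, acetic acid, is the hydroxyl oxygen on C8, which now bears the methyl group, the carbonyl oxygen and O2 with its hydrogen, a carboxylic acid. What is new in the second, ethylene, is the double bond between C4 and C5, each of which bears two hydrogens. At the saddle point the reacting atoms C8, C4, C5 and O2 form a ring of four atoms. In this class one molecule passes through the saddle point; level, geometries and harmonic frequencies: B3LYP-D3(BJ)/def2-SVP; an ideal gas, 298.15 K, 1 atm; barriers count from the minimum at the reactant end of the path. The Gibbs free energy of activation is the electronic barrier plus the changes in zero-point energy and thermal enthalpy, plus the entropy term, which is minus the temperature times the change in entropy. This step's barrier is 61.3 kcal/mol in electronic energy and 59.6 kcal/mol in free energy: a correction of -1.7 kcal/mol. -2.8 kcal/mol is the median correction over 325 of the class's steps, and -4.6 kcal/mol to -1.5 kcal/mol holds four in five of them; the step told here lies inside that range. The rule to carry over: electronic barrier less 2.8 kcal/mol gives the barrier in free energy, within 1.8 kcal/mol for at least four in five counted steps. Here: 58.5 kcal/mol with the median correction, 59.6 kcal/mol by the calculation: 1.1 kcal/mol apart, inside the margin.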